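Look at the reactant `[N+:9](=[CH2:1])=[CH:6][N:3]([CH2-:8])[CH3:4]` with the forecaster's eyes. The forecaster thought at once of an intramolecular methyl migration. What do the drawn structures themselves tell you? N9 carries a formal positive charge and C8 a formal negative one. In the product `[N:9](/[CH2:1][CH3:4])=[CH:6]/[N:3]=[CH2:8]` no atom carries a formal charge. C4-N3 breaks, and C1-C4 forms. The reacting atoms C4, N3, C6, N9 and C1 make a ring of five at the saddle point.

How did the forecaster get from there to its guesses? The forecaster reasoned that a saturated methyl group has no lone pair or p orbital with which to hold both partners at once. It therefore expected C4 to sit between C1 and N3 with both bonds long and partial. The forecaster argued that a transfer inside a small ring should be costly, and it held that the high energy of the charge-separated reactant would keep the barrier from being extreme. On the two lengths, the forecaster reasoned that the breaking bond is polar and that a carbon-nitrogen distance is shorter than a carbon-carbon one, so it expected the forming bond to be a little longer than the breaking one. On the position of the transition state, the forecaster thought that a strongly downhill step should pull it toward the reactant, while it judged that the intrinsic symmetry of a methyl transfer would hold it back; central was its guess.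

Now the calculation, and geometry comes before anything else. The saddle point shows 2.49 Å for C1-C4 and 2.16 Å for C4-N3 at the transition state. How far has each bond come? A word on the measure: the bond orders are of Wiberg's kind, in the IAO basis and the charges are IAO charges, at B3LYP-D3(BJ)/def2-SVP on the data set's geometries. The calculation gives a C1-C4 bond order of 0.33 at the transition state and a C4-N3 bond order of 0.40. As shares of the change: C1-C4 has made 32% of its change in bond order, and C4-N3 has made 60% of its change in bond order. Averaged, on average the two forming and breaking bonds stand at 46% of their change in bond order.

You now need energies, and a convention for them: what follows is electronic energy at B3LYP-D3/TZVP in the gas phase wherever nothing else is named, with each barrier counted from the reactant as the data set optimised it on its own. The energies are the RGD1 data set's own, at B3LYP-D3/TZVP; the set assigned the saddle point to this reaction with a trained classifier and reports no path followed from it at a DFT level; bond orders and charges are ours, at B3LYP-D3(BJ)/def2-SVP on the data set's geometries. How high is the climb? The calculation gives a barrier of 47.4 kcal/mol in electronic energy at B3LYP-D3/TZVP in the gas phase (above the reactant as the data set optimised it on its own). For the two sides set against each other it gives a reaction energy of -28.5 kcal/mol in electronic energy at B3LYP-D3/TZVP in the gas phase (between the molecules of the two sides, each as the data set optimised it on its own). The way back has a 75.9 kcal/mol reverse barrier in electronic energy at B3LYP-D3/TZVP in the gas phase (above the product as the data set optimised it on its own).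

What became of the guesses, one at a time? On the barrier: the blind forecast of 32.0 kcal/mol for the barrier in electronic energy at B3LYP-D3/TZVP in the gas phase (above the reactant as the data set optimised it on its own) came out 15.4 kcal/mol too low. On the forming bond: the blind forecast of 2.15 Å for C1-C4 at the transition state came out 0.34 Å too short. On the breaking bond: the forecast of 2.05 Å for C4-N3 came out 0.11 Å too short, which counts as a hit. On where the saddle point stands: the blind forecast that the transition state would be central holds: the saddle point is central.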